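`COc1ccccc1[C@:7]1(C)[CH2:4][C:3](=O)[O:2]1`

If C4-C7 and O2-C3 have to break in `COc1ccccc1[C@:7]1(C)[CH2:4][C:3](=O)[O:2]1>>COc1ccccc1[C:7](C)=[O:2].O=[C:3]=[CH2:4]`, what is left in their place, and how is the step's reaction energy to be read?

As drawn, from left to right, this step is a [2+2] cycloreversion of a beta-lactone to a ketene and a carbonyl compound.

Let us take the drawing atom by atom. The reactant `COc1ccccc1[C@:7]1(C)[CH2:4][C:3](=O)[O:2]1` is a lactone with a four-membered ring. That ring runs from the ester oxygen O2 through the carbonyl carbon C3 and the methylene carbon C4 to C7, which closes back onto O2. C4-C7 is a carbon-carbon single bond, O2-C3 is the acyl carbon-oxygen bond of the ester, and they lie on opposite edges of the ring. Each of them is lost in this step, which leaves C3 with C4 in one fragment and C7 with O2 in the other. No bond forms between atoms that were apart in the reactant. C7-O2 rises to a double bond, and that is the carbonyl group of the aryl methyl ketone `COc1ccccc1[C:7](C)=[O:2]`. C4-C3 rises to a double bond in the ketene `[CH2:4]=[C:3]=O`, where C3 is now doubly bonded to C4 and to its oxygen. C7 carries a methyl group and an ortho-methoxyphenyl group; it is drawn as a stereocentre in the reactant and as a carbonyl carbon, with no stereocentre, in the ketone.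

The class is one in which one molecule becomes two; energies, geometries and harmonic frequencies alike come from B3LYP-D3(BJ)/def2-SVP, gas phase; each reaction energy is the difference between the separate, relaxed molecules of the two sides: what the product side has, less what the reactant side has; free energies are for ideal gases at 298.15 K, each species at 1 atm. This step's reaction energy is 28.1 kcal/mol in electronic energy and 10.7 kcal/mol in free energy: a correction of -17.4 kcal/mol. By itself the entropy term is -13.9 kcal/mol: each of the two products has translation and rotation of its own, where the one reactant had a single share; the rest of the correction, -3.5 kcal/mol, is zero-point energy and thermal enthalpy. Over all 8,144 computed steps in which one molecule becomes two, whatever their class, none larger than 24 non-hydrogen atoms, the corrections centre on a median of -15.1 kcal/mol, with four in five between -17.1 kcal/mol and -13.3 kcal/mol; without a class to go by, the estimate is the electronic reaction energy less 15.1 kcal/mol, give or take 2.0 kcal/mol. That margin comes from the steps counted, most of which lose a small molecule, and does not hold for every class: many steps that split a molecule take off about 18 kcal/mol. Narrowed to this class (167 counted steps) the median correction is -17.5 kcal/mol and four in five fall between -18.4 kcal/mol and -16.9 kcal/mol; this step lies inside that range. On a further step of the class the estimate of the reaction energy in free energy is its electronic reaction energy less 17.5 kcal/mol, give or take 0.9 kcal/mol, as far as that range reaches from the median; a margin here is on the correction alone, not on the reaction energy's own accuracy. The coarser rule, worked on this step, gives 13.0 kcal/mol where the calculation has 10.7 kcal/mol: 2.3 kcal/mol apart, outside the coarser rule's margin of 2.0 kcal/mol. With the class known, 28.1 kcal/mol less 17.5 kcal/mol comes to 10.6 kcal/mol, which leaves 0.1 kcal/mol to the computed 10.7 kcal/mol, inside the class's margin of 0.9 kcal/mol; the nearer estimate is the class's.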